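The forecaster could see the structures, the bonds that change, the level, the medium and the question asked. It could see no number of the calculation.

What is on the table? The reaction as drawn is `O=C1[C:8](=[CH2:4])[C@@H](c2c(OC)cccc2)C[C@@H](O1)C.C[N:1]([CH2:6])C>>c1cc(c(cc1)[C@H]1C[C@H](C)OC([C:8]1[CH2:4][CH2:6][N:1](C)C)=O)OC`. In kind, the step is an attack of a carbon radical at the methylene end of an alkene that bears a carbonyl group. The bond C4-C6 forms between the methylene carbon of the substrate and the radical carbon of the dimethylaminomethyl radical. C4-C8 becomes a single bond, and the unpaired electron is drawn on C8 in the product.

How should the two partners suit each other? The forecaster reasoned that the nitrogen lone pair would donate into the singly occupied orbital at C6 and make the radical strongly nucleophilic. It thought that conjugation with the ester carbonyl group would make the alkene electron-poor. Charge transfer from the radical to the alkene should then stabilise the transition state. C4 should also be easy to attack, since it carries only hydrogens.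

How long should the forming bond be? The forecaster expected a clearly exothermic step, since a strong carbon-carbon sigma bond should replace a pi bond and the new radical at C8 should be tertiary and delocalised into the ester group. It concluded that the transition state would be early, with a long forming bond and little distortion of the alkene.

What should the climb cost? The forecaster reasoned that the climb would demand giving up some of the attraction between the two partners and partly pyramidalising C6 and C4. It concluded that these costs would make up the free energy barrier.

How high is the climb? From here on, the measure is gas-phase free energy (298 K, 1 atm, low modes treated after Grimme), from the two partners' complex. Both geometries and energies are those of a neural network potential named OrbMol v2. The calculation returns a 3.0 kcal/mol barrier, and the blind guess of 6.0 kcal/mol for the barrier ended up 3.0 kcal/mol too high. One conformer and arrangement of the partners was followed, and a lower one is not ruled out.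

What does the step yield as a whole? It comes with a reaction energy of -19.5 kcal/mol, between the path's two minima.

What do the bonds look like in the three structures? The carbon-carbon double bond of the substrate appears as C4-C8 at 1.33 Å at the path's start, C4-C8 at 1.35 Å at the transition state and C4-C8 at 1.49 Å at the product end of the path. On the side of the radical, the computed structures have an N1-C6 separation of 1.37 Å at the start of the path, N1-C6 at 1.36 Å at the saddle point and N1-C6 at 1.45 Å at the path's product end.

Last comes the link between the partners. The product has C4-C6 at 1.55 Å at the path's end. The saddle point has C4-C6 at 2.44 Å in the transition structure, and the guess of 2.42 Å for C4-C6 turned out 0.02 Å too short. The potential imitates ωB97M-V in def2-TZVPD.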